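In `Fc1cc[c:1]([N:5]=[N+:7]=[N-:4])[n:2]c1>>Fc1cc[c:1]2[n:5][n:7][n:4][n:2]2c1`, the one bond to be made is N2-N4. The step drawn here, read from left to right, is an azide-tetrazole ring closure. The reactant is a six-membered pyridine ring with one ring nitrogen, and it carries an azide chain and a fluorine. Three of its ring carbons bear hydrogen. The chain of three nitrogens is attached through N5 to C1, and C1 is also bonded to the ring nitrogen N2. From N5 the chain runs through N7 to the terminal N4. As drawn, N7 has a formal positive charge, N4 has a formal negative charge, and N5 is neutral. N2 has two ring neighbours as its only partners. The fluorine stands on the ring carbon para to C1. The drawing marks no bond as broken. The product is a fused bicyclic molecule of a six-membered and a five-membered ring, and it has no formal charges as drawn. The two rings share the edge between C1 and N2. The new ring runs C1, N5, N7, N4, N2 and closes at the new N2-N4 bond, so four nitrogens and one carbon make up its atoms. N2 is now bonded to three atoms: C1, N4 and its ring carbon. The comparison is of electronic energies in the gas phase; the geometries come from B3LYP-D3(BJ)/def2-SVP and stay the same at both levels; each reaction energy is taken between the reactant and the product, each at its lowest located minimum. For this step the calculation gives a reaction energy of 3.8 kcal/mol at B3LYP/def2-SVP and of 3.0 kcal/mol at B3LYP-D3(BJ)/def2-SVP: the reaction energy shifts by -0.8 kcal/mol. For this class (401 counted steps), the shift has its median at -0.8 kcal/mol; -1.2 kcal/mol to -0.3 kcal/mol holds eight of ten; among those counted, this step lies inside that span. For a further step in this class, the reaction energy at B3LYP-D3(BJ)/def2-SVP is estimated as the one at B3LYP/def2-SVP less 0.8 kcal/mol, give or take 0.5 kcal/mol (how far that span reaches from its median); such a margin covers the move from one level to the other and says nothing of the error left at the second. On this step 3.8 kcal/mol less 0.8 kcal/mol gives 3.0 kcal/mol, which is the value computed at B3LYP-D3(BJ)/def2-SVP to the tenth. With the geometries unchanged, a better level, ωB97M-V/def2-TZVP, gives this step a reaction energy of -2.8 kcal/mol. In electronic energy the step is therefore downhill, not uphill.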